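In `CC(C)[C:3]1=[C:5](C)[CH2:7]S[CH2:8]1>>CC(C)[c:3]1[c:5](C)[cH:7]s[cH:8]1.[H][H]` one bond has to be made, H8-H7, and two have to be broken, H8-C8 and C7-H7. The step drawn here, read from left to right, is a loss of dihydrogen from a five-membered ring (a 1,4-elimination across the ring). The ring of the reactant `C[C:5]1=[C:3](C(C)C)[CH2:8]S[CH2:7]1` holds five atoms, one of them sulfur. C7 and C8 are the two ring carbons bonded to sulfur; C3 carries the isopropyl group and C5 the methyl group. In the product `C[c:5]1[cH:7]s[cH:8][c:3]1C(C)C`, C8-C3 rises to a double bond, C5-C7 rises to a double bond and C3-C5 drops to a single bond. How high is the saddle point between these two ends? Does that height stay one number when the kind of energy changes? From which point does the count start, and where does the step end?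

The level is ωB97M-V/def2-TZVP//B3LYP-D3(BJ)/def2-SVP in the gas phase, the energies are given in electronic energy and a barrier is counted from the reactant at its lowest located minimum, unless something else is named. In the calculation the step faces a 63.3 kcal/mol barrier at ωB97M-V/def2-TZVP//B3LYP-D3(BJ)/def2-SVP in the gas phase, in electronic energy, above the reactant at its lowest located minimum. Vibrations come in next, and the step then shows a 58.4 kcal/mol barrier at ωB97M-V/def2-TZVP//B3LYP-D3(BJ)/def2-SVP in the gas phase, in electronic energy with zero-point energy, above the reactant at its lowest located minimum. Enthalpy is the following entry, with a 58.0 kcal/mol barrier at ωB97M-V/def2-TZVP//B3LYP-D3(BJ)/def2-SVP in the gas phase, in enthalpy, above the reactant at its lowest located minimum. In a parallel count, going from electronic energy to enthalpy at B3LYP-D3(BJ)/def2-SVP in the gas phase lowers the barrier, counted from the reactant at its lowest located minimum, by 5.3 kcal/mol. The free energy of activation is the difference in free energy between the transition state and the reactant, the quantity that enters the rate constant. The harmonic treatment yields a 58.5 kcal/mol barrier at ωB97M-V/def2-TZVP//B3LYP-D3(BJ)/def2-SVP in the gas phase, in free energy (harmonic, 1 atm), above the reactant at its lowest located minimum. The treatment of the low modes comes next, and here the calculation arrives at a 58.7 kcal/mol barrier at ωB97M-V/def2-TZVP//B3LYP-D3(BJ)/def2-SVP in the gas phase, in free energy (low modes after Grimme, 1 atm), above the reactant at its lowest located minimum. The standard state is the last entry, and the step stands at a 58.5 kcal/mol barrier at ωB97M-V/def2-TZVP//B3LYP-D3(BJ)/def2-SVP in the gas phase, in free energy (harmonic, 1 M), above the reactant at its lowest located minimum and at a 58.7 kcal/mol barrier at ωB97M-V/def2-TZVP//B3LYP-D3(BJ)/def2-SVP in the gas phase, in free energy (low modes after Grimme, 1 M), above the reactant at its lowest located minimum.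

What of the starting point? The count can also start from the end of the path itself, which carries a 63.3 kcal/mol barrier at ωB97M-V/def2-TZVP//B3LYP-D3(BJ)/def2-SVP in the gas phase, in electronic energy, above the minimum at the reactant end of the path.

Where does the step lead? The step ends with a reaction energy of 14.8 kcal/mol at ωB97M-V/def2-TZVP//B3LYP-D3(BJ)/def2-SVP in the gas phase, in electronic energy, between the minima at the two ends of the path. The calculation also finds a reaction energy of 14.4 kcal/mol at B3LYP-D3(BJ)/def2-SVP in the gas phase, in electronic energy, between the minima at the two ends of the path.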